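`CS[C:2](=[S:6])[O:1][C@@H:3](CC(C)C)[CH3:9]`

The bonds to keep track of here, by label, are H9-S6, H9-C9, C3-O1, C9-C3, O1-C2 and C2-S6, all of them in this reaction: `CS[C:2](=[S:6])[O:1][C@@H:3](CC(C)C)[CH3:9]>>CS[C:2]([SH:6])=[O:1].CC(C)C[CH:3]=[CH2:9]`. The step drawn here, read from left to right, is a Chugaev elimination.

Start with the reactant, `CS[C:2](=[S:6])[O:1][C@H:3]([CH3:9])CC(C)C`, which is neutral, with no formal charge on any atom. The central carbon is C2, and it carries three things: S6 through a double bond, O1 through a single bond, and a methylsulfanyl group. O1 links C2 to C3, a stereocentre as drawn. C3 bears one hydrogen, the methyl carbon C9 and an isobutyl group. C9 has three hydrogens, and H9 is one of them. Reading along the chain, the atoms that matter are joined as S6, C2, O1, C3, C9, H9. O1 is the only link between the C2 part and the C3 part, so losing C3-O1 cuts the molecule in two.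

Two bonds break: H9-C9 and C3-O1. H9 passes from C9 to S6, and H9-S6 forms. At the saddle point the reacting atoms S6, C2, O1, C3, C9 and H9 form a ring of six atoms.

Two molecules come out. In `[CH2:9]=[CH:3]CC(C)C`, a terminal alkene, C9-C3 rises to a double bond; C3 now bears one hydrogen and the isobutyl group, C9 is a methylene end, and the stereocentre is gone. In `CS[C:2](=[O:1])[SH:6]`, O1-C2 rises to a double bond, C2-S6 drops to a single bond, S6 now bears the former H9 as a thiol, and the methylsulfanyl group stays on C2.

Gas phase, electronic energies, barriers from the reactant at its lowest located minimum; the geometries come from B3LYP-D3(BJ)/def2-SVP. +5.7 kcal/mol: by so much this step's barrier moves from B3LYP-D3(BJ)/def2-SVP, 37.3 kcal/mol, to ωB97M-V/def2-TZVP, 43.0 kcal/mol. The class's own record, 73 steps computed alike: a median move of +6.2 kcal/mol, eight of ten from +5.4 kcal/mol to +7.7 kcal/mol: this step lies inside that span. What to allow for on a next step of this class computed alike: 1.5 kcal/mol around the barrier at B3LYP-D3(BJ)/def2-SVP with the class's median added, as in eight of ten or more of these steps. On this step itself 37.3 kcal/mol with the median added gives 43.5 kcal/mol, 0.5 kcal/mol from the 43.0 kcal/mol at ωB97M-V/def2-TZVP: within that allowance; with nothing added the two barriers lie 5.7 kcal/mol apart; this step is itself among the 73 steps counted.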